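`CO[c:5]1[cH:9][cH:1]oc(=O)[cH:8]1.C[C:7]#[C:4]Br>>CO[C:5]1=[CH:9][C@@H:1]2OC(=O)[C@H:8]1[C:4](Br)=[C:7]2C`

`CO[c:5]1[cH:9][cH:1]oc(=O)[cH:8]1.C[C:7]#[C:4]C(F)(F)F>>CO[C:5]1=[CH:9][C@H:1]2OC(=O)[C@@H:8]1[C:4](C(F)(F)F)=[C:7]2C`

As drawn, from left to right, either reaction is a Diels-Alder reaction of a 2-pyrone with an alkyne.

Both reactions start from the same pyrone, `CO[c:5]1[cH:9][cH:1]oc(=O)[cH:8]1`, a six-membered ring of five carbons and one oxygen that holds a carbonyl group and carries a methoxy group. In this ring C1 is bonded to the ring oxygen and C8 to the carbonyl carbon, while C5, which stands between C8 and C9, bears the methoxy group. The alkyne partner in each case has its triple bond between C7 and C4, and C7 carries a methyl group. Two bonds form, C8-C4 and C1-C7, and no bond breaks in the drawing. C4-C7, a triple bond in the alkyne, is drawn as a double bond in the product. C5-C9 rises to a double bond, and C8-C5 and C9-C1 each drop to a single bond. The one group that is changed sits on C4: the bromo member has a bromine atom there, and the trifluoromethyl member has a trifluoromethyl group. C4 is thus itself an atom at which a new bond forms, with C8 as its partner. Each product is a bridged bicycle: a six-membered carbon ring spanned by a lactone bridge of one oxygen and one carbonyl carbon. The varied group stays on its carbon of the new carbon-carbon double bond, with the methyl group on the other.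

For either member a barrier is the height above the separated molecules; no lower barrier is named where the two lie within 1.0 kcal/mol; no structure is optimised anew for either level: the geometries are those of B3LYP-D3(BJ)/def2-SVP; the kind of energy and the medium stay the same throughout: electronic energy, in the gas phase.

At M06-2X/def2-TZVP, the bromo member has a barrier of 29.8 kcal/mol and the trifluoromethyl member one of 26.5 kcal/mol; between the two lies a gap of 3.3 kcal/mol, the trifluoromethyl member being the lower.

For the bromo member the barrier at ωB97M-V/def2-TZVP is 28.7 kcal/mol, for the trifluoromethyl member it is 25.5 kcal/mol; the gap is 3.2 kcal/mol, and the lower barrier is the trifluoromethyl member's.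

With the change of level the bromo member's barrier moves by -1.1 kcal/mol and the trifluoromethyl member's by -1.0 kcal/mol: the gap (the trifluoromethyl member's barrier less the bromo member's) goes from -3.3 kcal/mol to -3.2 kcal/mol and so moves by 0.1 kcal/mol.

For the 533 pairs counted in this class, which 315 reactions make up, the same change of level moves a barrier by 0.5 kcal/mol in the median and a pair's gap by 0.3 kcal/mol, sizes without sign; eight of ten gaps move by 0.6 kcal/mol or less; the order that is called at M06-2X/def2-TZVP, in 319 pairs, stands at ωB97M-V/def2-TZVP in 273, is turned round in none and is too close to call in 46; this pair is one of those counted.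

Turning to a further pair of the class, carry the gap over from M06-2X/def2-TZVP to ωB97M-V/def2-TZVP unchanged and allow 0.6 kcal/mol, which covers eight cases of ten; against a gap's 0.3 kcal/mol, a barrier's own median move is 0.5 kcal/mol: more, but not twice as much; these numbers leave aside how near either level comes to the truth.

With 0.1 kcal/mol, the move of this pair's gap lies within the allowance of 0.6 kcal/mol; and the order stands: the lower barrier is the trifluoromethyl member's at M06-2X/def2-TZVP and at ωB97M-V/def2-TZVP.

How often such an estimate holds was counted on some computed cases of the class; for further cases it may hold less often.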